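`C[C:6](C#N)=[N+:3]=[N-:7].C/[CH:2]=[N:1]/c1ccc(Cl)cc1`

Study notes, for later: the bonds to make are C6-C2 and N7-N1, in `C[C:6](C#N)=[N+:3]=[N-:7].C/[CH:2]=[N:1]/c1ccc(Cl)cc1>>C[C@@:6]1(C#N)[N:3]=[N:7][N:1](c2ccc(Cl)cc2)[C@H:2]1C`. Nothing is broken outright as drawn. C6-N3 drops to a single bond, and C2-N1 drops to a single bond. C6 carries a methyl group and a cyano group, C2 carries a methyl group, and N1 carries the chlorophenyl ring. The product ring holds five atoms: C6, N3, N7, N1 and C2. As drawn, from left to right, this step is a 1,3-dipolar cycloaddition of a diazo compound to an imine.

The saddle point and the minima on both sides were optimised at B3LYP-D3(BJ)/def2-SVP, and at the saddle point the reacting atoms form a ring of five atoms. Every other level below is a single point on those structures. Three things to pin down: how high is the barrier at each level, what is the reaction energy at each, and how far does each barrier differ from the one at the geometry's own level?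

Convention for these notes: energies are given in electronic energy at B3LYP-D3(BJ)/def2-SVP in the gas phase and a barrier is counted from the separated molecules, unless something else is named. The calculation gives a 17.4 kcal/mol barrier in electronic energy above the separated molecules at B3LYP-D3(BJ)/def2-SVP in the gas phase. Now the single points, level by level. The first entry is a 27.9 kcal/mol barrier in electronic energy above the separated molecules at B3LYP/def2-SVP//B3LYP-D3(BJ)/def2-SVP in the gas phase. Next comes a 20.1 kcal/mol barrier in electronic energy above the separated molecules at B3LYP-D3(BJ)/def2-TZVP//B3LYP-D3(BJ)/def2-SVP in the gas phase. The third single point carries a 22.5 kcal/mol barrier in electronic energy above the separated molecules at M06-2X/def2-TZVP//B3LYP-D3(BJ)/def2-SVP in the gas phase. Fourth on my list is a 20.4 kcal/mol barrier in electronic energy above the separated molecules at ωB97X-D/def2-SVP//B3LYP-D3(BJ)/def2-SVP in the gas phase. The fifth is a 23.1 kcal/mol barrier in electronic energy above the separated molecules at ωB97X-D/def2-TZVP//B3LYP-D3(BJ)/def2-SVP in the gas phase.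

Now the other end of the path, product against reactants. The optimised minima come out with a -21.4 kcal/mol reaction energy in electronic energy between the separate, relaxed molecules of the two sides at B3LYP-D3(BJ)/def2-SVP in the gas phase. The single points follow in the same order, opening with a -12.1 kcal/mol reaction energy in electronic energy between the separate, relaxed molecules of the two sides at B3LYP/def2-SVP//B3LYP-D3(BJ)/def2-SVP in the gas phase. The second entry here is a -15.5 kcal/mol reaction energy in electronic energy between the separate, relaxed molecules of the two sides at B3LYP-D3(BJ)/def2-TZVP//B3LYP-D3(BJ)/def2-SVP in the gas phase. Third, I note a -21.5 kcal/mol reaction energy in electronic energy between the separate, relaxed molecules of the two sides at M06-2X/def2-TZVP//B3LYP-D3(BJ)/def2-SVP in the gas phase. Fourth stands a -28.4 kcal/mol reaction energy in electronic energy between the separate, relaxed molecules of the two sides at ωB97X-D/def2-SVP//B3LYP-D3(BJ)/def2-SVP in the gas phase. The fifth entry is a -22.8 kcal/mol reaction energy in electronic energy between the separate, relaxed molecules of the two sides at ωB97X-D/def2-TZVP//B3LYP-D3(BJ)/def2-SVP in the gas phase.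

Last job: the shifts of the barrier against the geometry's own level, same order again. For the first single point, from B3LYP-D3(BJ)/def2-SVP to B3LYP/def2-SVP//B3LYP-D3(BJ)/def2-SVP the barrier, counted from the separated molecules, rises by 10.5 kcal/mol; both barriers are in electronic energy in the gas phase. For the second, from B3LYP-D3(BJ)/def2-SVP to B3LYP-D3(BJ)/def2-TZVP//B3LYP-D3(BJ)/def2-SVP the barrier, counted from the separated molecules, rises by 2.7 kcal/mol; both barriers are in electronic energy in the gas phase. For the third, from B3LYP-D3(BJ)/def2-SVP to M06-2X/def2-TZVP//B3LYP-D3(BJ)/def2-SVP the barrier, counted from the separated molecules, rises by 5.1 kcal/mol; both barriers are in electronic energy in the gas phase. For the fourth, from B3LYP-D3(BJ)/def2-SVP to ωB97X-D/def2-SVP//B3LYP-D3(BJ)/def2-SVP the barrier, counted from the separated molecules, rises by 3.0 kcal/mol; both barriers are in electronic energy in the gas phase. For the fifth, from B3LYP-D3(BJ)/def2-SVP to ωB97X-D/def2-TZVP//B3LYP-D3(BJ)/def2-SVP the barrier, counted from the separated molecules, rises by 5.7 kcal/mol; both barriers are in electronic energy in the gas phase.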